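Which bonds have to be made and which have to be broken among the named atoms of `CC(=O)[C@@:4](C)([CH3:3])[S@@:6](C)=[O:9]>>CC(=O)[C:4](C)=[CH2:3].C[S:6][OH:9]`?

As drawn, from left to right, this step is a sulfoxide syn elimination.

One bond has to be made, H3-O9, and two have to be broken, H3-C3 and C4-S6.

What is the reactant? `CC(=O)C(C)(C)[S@@](C)=O` is a ketone whose carbonyl carbon stands between a methyl group and C4. C4 bears no hydrogen. Its four bonds go to the acetyl group, to C3, to a further methyl group and to S6. S6 is a stereocentre as drawn: it carries a methyl group, C4 and O9, and O9 is drawn with a double bond to sulfur.

Where does the hydrogen come from, and where does it go? C3 is a methyl carbon, and H3 is one of its three hydrogens. The other methyl group on C4 is drawn just like it, and the labels pick C3 as the carbon that gives up H3. The receiving atom is O9. Along the drawn connections, H3 is joined to C3, C3 to C4, C4 to S6 and S6 to O9, which places the two ends of that chain on H3 and O9.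

What is new in the products? In `[CH2:3]=[C:4](C)C(C)=O`, C3-C4 rises to a double bond: C3 is now a methylene end, and C4 bears the acetyl group and a methyl group. In `C[S:6][OH:9]`, O9 bears the former H3 and is drawn with a single bond to sulfur, and S6 keeps its methyl group.

Geometries from B3LYP-D3(BJ)/def2-SVP; on them electronic energies in the gas phase, barriers from the reactant at its lowest located minimum.

From B3LYP/def2-SVP to B3LYP-D3(BJ)/def2-SVP this step's barrier goes from 19.3 kcal/mol to 20.3 kcal/mol: by +1.0 kcal/mol. Of its class 60 steps are computed alike: for them that move has a median of +0.7 kcal/mol, and eight of ten lie between -0.4 kcal/mol and +1.4 kcal/mol: this step lies inside that span. For a next step of this class computed alike: add the class's median to the barrier at B3LYP/def2-SVP and allow for 1.1 kcal/mol: in eight of ten or more of these steps the sum lay that near the barrier at B3LYP-D3(BJ)/def2-SVP. For this step too the sum came within the allowance: 20.0 kcal/mol, 0.3 kcal/mol from its barrier at B3LYP-D3(BJ)/def2-SVP; without the median added the miss is 1.0 kcal/mol; this step is one of the 60 steps counted. B3LYP-D3(BJ)/def2-SVP puts this step's barrier too low: on the same geometries ωB97M-V/def2-TZVP gives 33.3 kcal/mol.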